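Question: for the step `O=C1C[N:9]=[CH:2]O1>>O=C1C[NH:9][C-:2]=[O+]1`, how high is the barrier, and what does the transition state look like?

The forecaster saw the two drawn structures, the list of bonds that change, the level and the medium. It saw no energy, no length and no bond order. The reactant `O=C1C[N:9]=[CH:2]O1` is a five-membered ring with a carbonyl group, a ring oxygen and a double bond between N9 and C2. C2 carries H2 and is also joined to the ring oxygen. In the product `O=C1C[NH:9][C-:2]=[O+]1` the hydrogen stands on the nitrogen, and C2 is drawn with a negative formal charge next to a positively charged ring oxygen. C2-H2 breaks and N9-H2 forms. N9 and C2 are directly bonded, so H2 moves between neighbours, and the reacting atoms H2, C2 and N9 make a ring of three atoms at the saddle point.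

From this the forecaster reasoned that the hydrogen would have to bridge C2 and N9 in a tight arrangement. Both bonds to H2 should then be stretched there. It thought that the bond from carbon to hydrogen would have to be given up largely while the lone pairs on nitrogen and carbon had yet to reorganise. In the forecaster's view the ring oxygen and the carbonyl group would do nothing much to ease the passage, and the carbonyl group would make N9 a reluctant acceptor of the hydrogen. It therefore expected a high barrier. The forecaster judged the product to lie well above the reactant. It inferred that the transition state should look like the product, with the old bond to carbon considerably lengthened and the new bond to nitrogen already fairly short.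

Now the calculation, beginning with the geometry. The starting minimum has C2-H2 at 1.09 Å at the reactant end of the path. At the saddle point the same bond appears as C2-H2 at 1.29 Å at the transition state. The forecast of 1.35 Å for C2-H2 is 0.06 Å longer than the calculated value and counts as a hit. The other bond to the hydrogen is found as N9-H2 at 1.28 Å, and it ends as N9-H2 at 1.01 Å at the product end of the path. On this distance, the blind forecast of 1.30 Å for N9-H2 at the transition state is 0.02 Å longer than the calculated value and counts as a hit. The optimised saddle point has a single imaginary frequency of 1706i cm-1, and of the stretching of the two forming and breaking bonds in the imaginary mode, N9-H2 makes up 68%.

How far have the bonds come? A convention is needed here: by bond order is meant the Wiberg bond order in the IAO basis, by charge the IAO charge, at B3LYP-D3(BJ)/def2-SVP. The hydrogen is tied to its two neighbours with a bond order of 0.48 for C2-H2 at the transition state and a bond order of 0.40 for N9-H2. Between nitrogen and carbon the calculation finds a bond order of 1.63 for N9-C2. Counted as progress, C2-H2 has covered 48% of the way to its product bond order, and N9-H2 has covered 44% of the way to its product bond order. For the pair, the two forming and breaking bonds have made 46% of their change in bond order on average. As to the place of the saddle point on the path, the blind forecast that the transition state would be late does not hold: the transition state is central.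

The charges on the migrating hydrogen can be set side by side: H2 with a charge of 0.17 e at the reactant end of the path, then H2 with a charge of 0.29 e at the transition state. The carbon it leaves goes from C2 with a charge of 0.20 e at the reactant end of the path to C2 with a charge of 0.04 e at the transition state.

What remains is the energy. For all of it, what follows is electronic energy at ωB97M-V/def2-TZVP on geometries from B3LYP-D3(BJ)/def2-SVP in the gas phase wherever nothing else is named, with each barrier counted from the minimum at the reactant end of the path. The two ends of the path are separated by a reaction energy in electronic energy between the minima at the two ends of the path at ωB97M-V/def2-TZVP//B3LYP-D3(BJ)/def2-SVP in the gas phase that comes to 26.4 kcal/mol. For the climb to the saddle point, with the saddle point and the minima on both sides kept as optimised at B3LYP-D3(BJ)/def2-SVP, the barrier in electronic energy above the minimum at the reactant end of the path in the gas phase comes to 75.5 kcal/mol at B3LYP-D3(BJ)/def2-SVP, 74.8 kcal/mol at M06-2X/def2-TZVP and 73.6 kcal/mol at ωB97M-V/def2-TZVP. The blind forecast of 71.0 kcal/mol for the barrier in electronic energy above the minimum at the reactant end of the path at ωB97M-V/def2-TZVP//B3LYP-D3(BJ)/def2-SVP in the gas phase lies 2.6 kcal/mol under the calculated value.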